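I look at the drawn structures: `Cl/[CH:1]=[CH:5]/[CH:4]=[CH2:3].CC[C:8](C=O)=[CH2:7]>>CC[C@@:8]1(C=O)[C@H:1](Cl)[CH:5]=[CH:4][CH2:3][CH2:7]1`. Chlorine sits on C1, at one end of the chain C1, C5, C4, C3. The other end, C3, is a bare methylene. In the second molecule, C8 carries an ethyl group and a formyl group. Its partner C7 is a bare methylene end.

Now I commit to the bonds. C3-C7 forms. C1-C8 forms. The ring closes on six atoms: C1, C5, C4, C3, C7, C8. C4-C5 rises to a double bond. C3-C4 drops to a single bond. C5-C1 drops to a single bond. C7-C8 drops to a single bond. C8 ends up with four carbon neighbours, and its ring neighbour C1 keeps the chlorine.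

The step drawn here, read from left to right, is a Diels-Alder reaction.

Before any number, I take up the forecaster's reasoning. The forecaster judged the partners to be moderately activated. The forecaster thought the chlorine would deactivate the diene mildly. The forecaster reasoned that the quaternary carbon at C8 would raise the barrier. The forecaster argued that turning two pi bonds into two sigma bonds in a six-membered ring should release energy. It reasoned that lost conjugation at the formyl group and at the chlorine would cost something. It thought the quaternary carbon beside the chlorinated carbon would cost something as well.

Now I need an energy. For all that comes, unless something else is named, barriers are counted from the separated molecules and given in electronic energy, in the gas phase, at ωB97M-V/def2-TZVP//B3LYP-D3(BJ)/def2-SVP. The saddle point stands at a barrier of 18.1 kcal/mol at ωB97M-V/def2-TZVP//B3LYP-D3(BJ)/def2-SVP in the gas phase, in electronic energy, above the separated molecules. The blind forecast of 23.0 kcal/mol for the barrier in electronic energy above the separated molecules at ωB97M-V/def2-TZVP//B3LYP-D3(BJ)/def2-SVP in the gas phase turned out 4.9 kcal/mol too high.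

I keep that electronic barrier as my anchor and move through the other kinds of energy. Zero-point energy is the vibrational energy that a molecule retains even in its lowest state. With that term included, I have a barrier of 20.0 kcal/mol at ωB97M-V/def2-TZVP//B3LYP-D3(BJ)/def2-SVP in the gas phase, in electronic energy with zero-point energy, above the separated molecules. Enthalpy comes next, with a barrier of 19.2 kcal/mol at ωB97M-V/def2-TZVP//B3LYP-D3(BJ)/def2-SVP in the gas phase, in enthalpy, above the separated molecules. Free energy is my next stop, and there I find a barrier of 33.4 kcal/mol at ωB97M-V/def2-TZVP//B3LYP-D3(BJ)/def2-SVP in the gas phase, in free energy (harmonic, 1 atm), above the separated molecules. Now the low modes: I land on a barrier of 33.8 kcal/mol at ωB97M-V/def2-TZVP//B3LYP-D3(BJ)/def2-SVP in the gas phase, in free energy (low modes after Grimme, 1 atm), above the separated molecules.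

The standard state is my final choice. The harmonic free energy stands at a barrier of 31.5 kcal/mol at ωB97M-V/def2-TZVP//B3LYP-D3(BJ)/def2-SVP in the gas phase, in free energy (harmonic, 1 M), above the separated molecules. The low-mode treatment brings a barrier of 31.9 kcal/mol at ωB97M-V/def2-TZVP//B3LYP-D3(BJ)/def2-SVP in the gas phase, in free energy (low modes after Grimme, 1 M), above the separated molecules.

Where does the step lead? The step shows a reaction energy of -43.2 kcal/mol at ωB97M-V/def2-TZVP//B3LYP-D3(BJ)/def2-SVP in the gas phase, in electronic energy, between the minima at the two ends of the path. It also shows a reaction energy of -39.9 kcal/mol at B3LYP-D3(BJ)/def2-SVP in the gas phase, in electronic energy, between the minima at the two ends of the path. It ends on a reaction energy of -42.3 kcal/mol at ωB97M-V/def2-TZVP//B3LYP-D3(BJ)/def2-SVP in the gas phase, in electronic energy, between the separate, relaxed molecules of the two sides. The blind forecast of -36.0 kcal/mol for the reaction energy in electronic energy between the separate, relaxed molecules of the two sides at ωB97M-V/def2-TZVP//B3LYP-D3(BJ)/def2-SVP in the gas phase turned out 6.3 kcal/mol too high.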